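Let us begin with what the forecaster could see, and what it could not. It had the structures, it was told which bonds change, and it knew what was being asked. It had no number of the calculation in front of it: no energy, no distance, no bond order. We put ourselves in the same seat and draw the step on the board: `CO[C:1]1=[C:7]([Si](C)(C)C)[CH2:3][C:5](=O)[O:6][CH2:9]1>>CO[C:1]([C:7]([Si](C)(C)C)=[CH2:3])=[CH2:9].O=[C:5]=[O:6]`.

We read the left side first. The ring has six atoms: C1, C7, C3, C5, O6 and C9. C1 carries the methoxy group and is double-bonded to C7, and C7 carries the trimethylsilyl group. C3 is a methylene group between C7 and the carbonyl carbon C5. O6 joins C5 to the methylene group C9, and C9 closes the ring back to C1. On the right side we find an open chain with methylene ends at C3 and C9, the two substituents still on C7 and C1, and a small molecule built from C5 and its two oxygens.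

The step drawn here, read from left to right, is a retro-hetero-Diels-Alder loss of carbon dioxide from a 3,6-dihydro-2-pyranone to a diene.

Two bonds break, C3-C5 and C9-O6. In the drawing, C3-C7 rises to a double bond, C1-C9 rises to a double bond, C7-C1 drops to a single bond, and O6-C5 rises to a double bond.

Let us follow what the forecaster made of these structures. The forecaster reasoned that both sigma bonds would have to stretch before the stabilization of the products could be felt. The forecaster reasoned that this stretching would set the height of the barrier. For the two distances, the trimethylsilyl group drew its attention. The forecaster reasoned that this group could stabilize negative character at C3 while C3-C5 lengthened, but was probably mistaken, since silicon chiefly stabilizes negative charge on the carbon that carries it, here C7. It expected C3-C5 to be the more stretched of the two bonds. The forecaster thought that C9-O6 would stretch less, since O6 would become part of carbon dioxide and would keep partial bonding longer. The forecaster concluded that the geometry would already resemble the separated diene and a bent carbon dioxide. A transition state of that kind would be a late one.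

Now we open the calculation and take one distance at a time. For the carbon-carbon bond the path has C3-C5 measuring 1.52 Å at the reactant end of the path, then C3-C5 measuring 1.70 Å at the transition state. The forecast of 2.30 Å for C3-C5 is 0.60 Å longer than the calculated value.

We move across the ring to the carbon-oxygen bond, where the path has C9-O6 measuring 1.42 Å at the reactant end of the path, then C9-O6 measuring 2.17 Å at the transition state. The forecast of 2.05 Å for C9-O6 is 0.12 Å shorter than the calculated value and counts as a hit. The guess that C3-C5 would be the more stretched of the two bonds does not hold.

Distances between different pairs of atoms are hard to compare by eye, and we want a common measure. How far has each bond come? Here by bond order is meant the Wiberg bond order in the IAO basis, by charge the IAO charge, at B3LYP-D3(BJ)/def2-SVP. The two breaking bonds stand at a C3-C5 bond order of 0.69 at the transition state and a C9-O6 bond order of 0.31. Elsewhere in the ring the optimised structure has a C3-C7 bond order of 1.23 and a C1-C9 bond order of 1.41. Around the carbonyl carbon there is an O6-C5 bond order of 1.47, and the bond between the two substituted carbons carries a C7-C1 bond order of 1.37.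

Let us look at the two ends of the carbon-oxygen bond as well. The oxygen has -0.33 e on O6 at the reactant end of the path, then -0.43 e on O6 at the transition state. Its carbon partner has -0.07 e on C9 at the reactant end of the path, then -0.17 e on C9 at the transition state.

We can now turn the bond orders into progress along the path. In the calculation, C3-C5 has made 29% of its change in bond order, while C9-O6 has made 68% of its change in bond order. At the transition state, C3-C5 is less advanced than C9-O6. The two breaking bonds have made 48% of their change in bond order on average at the transition state. The balance between the two bonds comes to a synchronicity of 0.60 at the transition state. Along the path C9-O6 changes before C3-C5, and the path runs in one stage. The blind forecast that the transition state would be late does not hold: this is a central transition state.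

That leaves the energy, the last thing on the board. Barriers are counted from the reactant at its lowest located minimum; unless something else is named they are given in electronic energy, in the gas phase, at ωB97X-D/def2-SVP//B3LYP-D3(BJ)/def2-SVP. For the overall change the calculation arrives at a 3.8 kcal/mol reaction energy in electronic energy between the separate, relaxed molecules of the two sides at ωB97X-D/def2-SVP//B3LYP-D3(BJ)/def2-SVP in the gas phase. For the top of the path it arrives at a barrier in electronic energy above the reactant at its lowest located minimum at ωB97X-D/def2-SVP//B3LYP-D3(BJ)/def2-SVP in the gas phase that comes to 46.7 kcal/mol. The blind forecast of 40.0 kcal/mol for the barrier in electronic energy above the reactant at its lowest located minimum at ωB97X-D/def2-SVP//B3LYP-D3(BJ)/def2-SVP in the gas phase lies 6.7 kcal/mol under the calculated value. On the same geometries the more reliable ωB97M-V/def2-TZVP gives this step a reaction energy of -0.9 kcal/mol. In electronic energy the step then lies too near zero to be called uphill or downhill.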